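How far along its path does the saddle point of this step lie, and where does that place the step among others of its class?

In `C[C:3](C)=[S+:1][O-:6].[CH:9]#[CH:8]>>C[C:3]1(C)[S:1][O:6][CH:8]=[CH:9]1`, two methyl groups sit on C3, and these are the only carbon groups on any reacting atom. C3 is joined by a double bond to S1, which carries a formal positive charge, and S1 bears O6, which carries a formal negative charge. In the alkyne, C8 and C9 are joined by a triple bond; each of these two carbons bears one hydrogen and nothing else, and the two ends of the molecule are alike as drawn.

The step drawn here, read from left to right, is a 1,3-dipolar cycloaddition of a sulfine (a thiocarbonyl oxide) to an alkyne.

The atoms C3, S1 and O6 make a chain, with S1 in the middle and C3 and O6 at its two ends. These two ends are the atoms that meet the alkyne. The new bond C3-C9 forms at one end of the chain, and the new bond O6-C8 forms at the other. Two bonds form in this step, each joining one end of the chain to one carbon of the alkyne. No bond breaks outright in the drawing. C3-S1 drops to a single bond. C9-C8 is drawn as a triple bond on the left and as a double bond on the right. The sulfur-oxygen link is drawn as a single line on both sides. The formal charges on S1 and O6 are gone in the product, which is drawn neutral.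

The product `C[C:3]1(C)[CH:9]=[CH:8][O:6][S:1]1` is a ring of five atoms, running C3, S1, O6, C8, C9 and back to C3. The two methyl groups stay on C3, which now has four single bonds: one to each methyl group, one to S1 and one to C9. C8 bears O6 and one hydrogen, C9 bears C3 and one hydrogen, and a double bond joins these two carbons. S1 bears no group beyond its ring neighbours C3 and O6.

At the saddle point the reacting atoms form a ring of five atoms. The calculation followed the path from that saddle point down to both ends.

A bond's progress is the share made of its change in Wiberg bond order from end to end of the path; the energies, electronic, in the gas phase, at B3LYP-D3(BJ)/def2-SVP, count from the complex of the two partners. 22.2 kcal/mol up to the saddle point, -53.1 kcal/mol from end to end of the path. At the saddle point C3-C9 measures 2.20 Å (bond order 0.35) and O6-C8 measures 2.16 Å (bond order 0.31). The 405 steps of its class, computed alike, have a median of 30% for how far the two forming bonds have come at the saddle point, and eight of ten lie between 28% and 31%; here it is 31% on the mean: this step lies at the upper edge of that span. Cut in two at their median reaction energy, -57.5 kcal/mol, these steps part so: the more downhill half has its saddle points at a median of 29%, the other half at 30%: in this class the two halves do not part clearly; this step is of the less downhill half. Three classes computed alike, in the order of their median reaction energies, each with that median and with the median of how far the bonds have come at its saddle points: this step's own class, 405 steps: -57.5 kcal/mol, 30%; 66 steps of the kind a transfer of two hydrogens from formic acid to a carbonyl group, drawn as one step: -17.7 kcal/mol, 42%; 128 steps of the kind a loss of dihydrogen from a five-membered ring (a 1,4-elimination across the ring): +10.1 kcal/mol, 47%. The def2-SVP basis is too small for the bonds of oxidised sulfur. For steps of this kind the more reliable ωB97M-V/def2-TZVP puts the reaction energy about 8 kcal/mol higher than B3LYP-D3(BJ)/def2-SVP does, which would make it about -45 kcal/mol for this step. ωB97M-V/def2-TZVP also gives this step a barrier of 28.9 kcal/mol. At ωB97M-V/def2-TZVP the median reaction energy for this step's class would be about -50 kcal/mol in place of -57.5 kcal/mol.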